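The ring in which the bonds change at the saddle point of `N#CC[C:4](CC#N)=[S+:2][O-:6].C[C:5]#[C:8]C(F)(F)F>>C[C:5]1=[C:8](C(F)(F)F)[O:6][S:2][C:4]1(CC#N)CC#N` has five atoms: C4, S2, O6, C8 and C5. Three of them come from one reactant and two from the other. In the sulfur compound, C4 carries two cyanomethyl groups and a double bond to S2, and S2 carries O6; as drawn, S2 bears a formal positive charge and O6 a formal negative one. The cyano groups bear no label, and no bond of theirs changes. In the alkyne, the triple bond C5-C8 joins C5, which carries a methyl group, to C8, which carries a trifluoromethyl group.

Now read the two reactants against each other. The chain C4, S2, O6 has C4 and O6 as its ends, and the alkyne offers C5 and C8. A ring closes if each end of the chain gains one new bond to the alkyne. The product as drawn settles the pairing: C4 is joined to the methyl-bearing C5, and O6 to the trifluoromethyl-bearing C8. So C4-C5 and O6-C8 are the two bonds that form, both in the same step. C4-S2 drops to a single bond. C5-C8 stands as a double bond in the product. S2-O6 is drawn single on both sides, and the formal charges on S2 and O6 are absent from the product. Walking round the product gives C4, C5, C8, O6, S2 and back to C4, a five-membered ring. C4 there carries four single bonds, to S2, to C5 and to the two cyanomethyl groups. Nothing leaves: every atom of both reactants stands in the product. The question now is how high this saddle point stands.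

Each number in a solvent rests on single points at the gas-phase geometries, in electronic energy at B3LYP-D3(BJ)/def2-SVP, and is set against the gas phase; the barrier is counted from the complex of the two partners; up to 0.5 kcal/mol counts as about the same. The calculation gives a barrier of 21.5 kcal/mol in the gas phase. For acetonitrile, the conductor-like model raises the barrier by 1.6 kcal/mol; SMD raises it by 1.4 kcal/mol. For toluene, the conductor-like model raises the barrier by 0.9 kcal/mol; SMD raises it by 0.8 kcal/mol. In the conductor-like model the barrier comes out 0.7 kcal/mol higher in acetonitrile than in toluene. By charge is meant the IAO charge. The labelled atoms are C4, S2 and O6 of the sulfur compound and C5 and C8 of the alkyne; at them C4-C5 and O6-C8 form, C4-S2 drops to a single bond, C5-C8 is triple in the alkyne and double in the product, and S2-O6 is drawn single on both sides. The labelled atoms bear 0.47 e less charge, whatever its sign, at the transition state than at the reactant end of the path. Of every 100 steps computed alike whose labelled atoms bear over 0.10 e less charge, signs aside, at the transition state, acetonitrile in the conductor-like model lowers the barrier in 31, leaves it about the same in 36 and raises it in 33: this step is one of the 33 with the higher barrier; in SMD acetonitrile raises this step's barrier. Oxidised sulfur needs a larger basis than def2-SVP. On the same geometries the more reliable ωB97M-V/def2-TZVP gives this step a gas-phase barrier of 28.9 kcal/mol.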